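Start with the groups on the reacting atoms in `CO[c:9]1[cH:5][cH:1]o[cH:3]1.c1cc(C[CH:4]=[O:6])ccn1>>CO[C:9]1=[CH:5][C@@H:1]2O[C@H:3]1[O:6][C@@H:4]2Cc1ccncc1`. The methoxy group sits on C9, next to C3 and C5. C1 and C3 each carry a hydrogen and flank the furan oxygen. C4 is the aldehyde carbon, double-bonded to O6 and joined through a methylene group to the pyridine ring. Which bonds change? C1-C4 forms and C3-O6 forms. C4-O6 drops to a single bond, C1-C5 drops to a single bond, C9-C3 drops to a single bond, and C5-C9 rises to a double bond. The reacting atoms form a ring of six atoms at the endo transition state. As drawn, from left to right, this step is a hetero-Diels-Alder reaction of a diene with a heterodienophile.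

What barrier should you look for? The forecaster reasoned that the methoxy group made the furan the nucleophilic partner and the carbonyl the electrophilic one. It reasoned that an aldehyde lacked a strong activating acceptor. The barrier should lie above that of an activated alkene reacting with a furan. The forecaster reasoned that two pi bonds were traded for two sigma bonds. It expected the furan's lost ring stability and the bicyclic framework to offset part of that gain. The result should be downhill in electronic energy.

Now to the saddle point itself. Here the level is ωB97M-V/def2-TZVP//B3LYP-D3(BJ)/def2-SVP in the gas phase, energies are told in electronic energy and a barrier is measured from the separated molecules, save where something else is named. The calculation gives a 22.5 kcal/mol barrier in electronic energy above the separated molecules at ωB97M-V/def2-TZVP//B3LYP-D3(BJ)/def2-SVP in the gas phase. The blind forecast of 26.0 kcal/mol for the barrier in electronic energy above the separated molecules at ωB97M-V/def2-TZVP//B3LYP-D3(BJ)/def2-SVP in the gas phase came out 3.5 kcal/mol too high.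

What becomes of that number in other kinds of energy? The first step on the ladder brings a 24.6 kcal/mol barrier in electronic energy with zero-point energy above the separated molecules at ωB97M-V/def2-TZVP//B3LYP-D3(BJ)/def2-SVP in the gas phase. The enthalpy of activation is the enthalpy difference between the saddle point and the separated molecules, the electronic energy with zero-point and thermal motion counted in. Here you find a 23.7 kcal/mol barrier in enthalpy above the separated molecules at ωB97M-V/def2-TZVP//B3LYP-D3(BJ)/def2-SVP in the gas phase. Free energy brings a 38.7 kcal/mol barrier in free energy (harmonic, 1 atm) above the separated molecules at ωB97M-V/def2-TZVP//B3LYP-D3(BJ)/def2-SVP in the gas phase. Change the treatment of the low modes and you reach a 39.4 kcal/mol barrier in free energy (low modes after Grimme, 1 atm) above the separated molecules at ωB97M-V/def2-TZVP//B3LYP-D3(BJ)/def2-SVP in the gas phase. With the other standard state, the harmonic treatment comes to a 36.8 kcal/mol barrier in free energy (harmonic, 1 M) above the separated molecules at ωB97M-V/def2-TZVP//B3LYP-D3(BJ)/def2-SVP in the gas phase. The low-mode treatment then comes to a 37.5 kcal/mol barrier in free energy (low modes after Grimme, 1 M) above the separated molecules at ωB97M-V/def2-TZVP//B3LYP-D3(BJ)/def2-SVP in the gas phase.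

And the level of theory? On the geometries optimised at B3LYP-D3(BJ)/def2-SVP, the saddle point's and those of the minima on both sides, the barrier in electronic energy above the separated molecules in the gas phase comes to 19.1 kcal/mol at B3LYP-D3(BJ)/def2-SVP, 17.5 kcal/mol at B3LYP-D3(BJ)/6-31G(d), 20.0 kcal/mol at M06-2X/6-31G(d), 24.3 kcal/mol at M06-2X/def2-TZVP and 22.5 kcal/mol at ωB97M-V/def2-TZVP. Keep the functional, swap the basis set, and set against B3LYP-D3(BJ)/def2-SVP, B3LYP-D3(BJ)/6-31G(d)//B3LYP-D3(BJ)/def2-SVP lowers the barrier, counted from the separated molecules, by 1.6 kcal/mol; both barriers are in electronic energy in the gas phase. Change the functional as well, and set against B3LYP-D3(BJ)/def2-SVP, M06-2X/6-31G(d)//B3LYP-D3(BJ)/def2-SVP moves the barrier, counted from the separated molecules, by 0.9 kcal/mol: the two values count as about the same; both barriers are in electronic energy in the gas phase. Then swap the basis set once more, and set against B3LYP-D3(BJ)/def2-SVP, M06-2X/def2-TZVP//B3LYP-D3(BJ)/def2-SVP raises the barrier, counted from the separated molecules, by 5.2 kcal/mol; both barriers are in electronic energy in the gas phase.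

Where does the step lead? The step shows a reaction energy that comes to -5.8 kcal/mol in electronic energy between the separate, relaxed molecules of the two sides at ωB97M-V/def2-TZVP//B3LYP-D3(BJ)/def2-SVP in the gas phase. The blind forecast of -8.0 kcal/mol for the reaction energy in electronic energy between the separate, relaxed molecules of the two sides at ωB97M-V/def2-TZVP//B3LYP-D3(BJ)/def2-SVP in the gas phase came out 2.2 kcal/mol too low. The path has a reaction energy that comes to 5.9 kcal/mol in electronic energy between the minima at the two ends of the path at ωB97M-V/def2-TZVP//B3LYP-D3(BJ)/def2-SVP in the gas phase. The same path has a reaction energy that comes to 11.6 kcal/mol in electronic energy between the minima at the two ends of the path at B3LYP-D3(BJ)/def2-SVP in the gas phase.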